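Start where nothing has changed yet, and ask only what the drawings allow. One partner is `C[C:8]#[N+:3][O-:4]`: a methyl group on C8, then C8, N3 and O4 in a row, with a formal positive charge on N3 and a formal negative charge on O4. The other partner is `O=C/[CH:6]=[CH:2]/c1ccco1`: an aldehyde group on C6, a double bond from C6 to C2, and a furan ring on C2. The product is `C[C:8]1=[N:3][O:4][C@H:6](C=O)[C@H:2]1c1ccco1`.

What has to happen between these drawings? C8-C2 forms and O4-C6 forms. The triple bond C8-N3 is drawn as a double bond in the product. C2-C6 drops to a single bond. The new ring of the product holds C8, N3, O4, C6 and C2, so it has five members; the aldehyde group stays on C6 and the furan ring stays on C2.

The drawings stop there, and a sceptic has questions they leave open. How high is the climb? Where on the path does the top lie? Do the two new bonds close in step, or does one of them trail the other?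

Two conventions must be fixed, or the numbers mean nothing. For the energies, barriers are counted from the complex of the two partners; unless something else is named they are given in electronic energy, in the gas phase, at B3LYP-D3(BJ)/def2-SVP. For the bonds, the bond orders are of Wiberg's kind, in the IAO basis.

Now walk the path from the reactant end. The things to watch are the two gaps, C8 to C2 and O4 to C6, and the energy that goes with them. On the way up, 26% into the stretch of the path in which the bonds change, the electronic energy at B3LYP-D3(BJ)/def2-SVP in the gas phase stands at 13.8 kcal/mol above the complex of the two partners; C8-C2 is 2.21 Å long (bond order 0.24), O4-C6 is 2.36 Å long (0.15).

Is that the top? This needs the position of the saddle point itself. The calculation finds that the transition state comes at 36% of the stretch of the path in which the bonds change. How should that position be judged? The answer rests on the bond changes: judged by how far the bond changes have come, the transition state is early.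

How high is the path there? The saddle point stands for a 14.9 kcal/mol barrier in electronic energy above the complex of the two partners at B3LYP-D3(BJ)/def2-SVP in the gas phase. One method alone is thin ground for a height, and a second one on the same geometry returns a 16.7 kcal/mol barrier in electronic energy above the complex of the two partners at ωB97M-V/def2-TZVP//B3LYP-D3(BJ)/def2-SVP in the gas phase.

Beyond the top, the same two gaps are the things to look at again, now with the bond orders beside the lengths. In the middle of the stretch, 50% into the stretch of the path in which the bonds change, the electronic energy at B3LYP-D3(BJ)/def2-SVP in the gas phase stands at 11.6 kcal/mol above the complex of the two partners; C8-C2 is 1.89 Å long (bond order 0.60), O4-C6 is 2.16 Å long (0.38).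

Does any resting place interrupt the journey? On this, the path runs in one stage.

That leaves the question of the sequence. A fair way to put it is to ask where each new bond passes the midpoint of its own change. For the carbon-carbon bond, C8-C2 reaches half of its change at 43% of the stretch of the path in which the bonds change. For the oxygen-carbon bond, O4-C6 reaches half of its change at 59% of that stretch. As for the sequence over the whole journey, along the path O4-C6 lags behind C8-C2.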